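A student asks: when this lactone gives up carbon dioxide, which alkenes can form, and how high is the barrier on each path?

Let us take it one question at a time, and begin with the drawing: `O=[C:9]1[CH2:2][CH:1]=[CH:6][C@H:3](c2ccccc2Cl)[O:5]1`. The ring holds six atoms. C3 bears the aryl group, a phenyl ring with a chlorine on the carbon beside the point of attachment. C3 is also bonded to the ring oxygen O5 and to the alkene carbon C6. O5 is bonded to the carbonyl carbon C9, and C9 is bonded in turn to the methylene carbon C2. C2 is bonded to C1, the other end of the ring double bond C1-C6. The second starting structure, `O=[C:9]1[CH2:2][CH:1]=[CH:6][C@@H:3](c2ccccc2Cl)[O:5]1`, has the same connections and the opposite configuration at C3. The two are mirror images, and either enantiomer can take either path, to the E-alkene or to the Z-alkene.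

Now count what has to change. Two bonds break, C2-C9 and C3-O5, and carbon dioxide leaves with C9 and O5. Those two atoms stay joined, and O5-C9 rises to a double bond. In the four-carbon chain left behind, C2-C1 rises to a double bond, C6-C3 rises to a double bond, and C1-C6 drops to a single bond. C2 ends as the methylene end of the diene, and C3 ends as the diene carbon that bears the aryl group.

The E-alkene path is `O=[C:9]1[CH2:2][CH:1]=[CH:6][C@H:3](c2ccccc2Cl)[O:5]1>>O=[C:9]=[O:5].Clc1ccccc1/[CH:3]=[CH:6]/[CH:1]=[CH2:2]`. The Z-alkene path is `O=[C:9]1[CH2:2][CH:1]=[CH:6][C@@H:3](c2ccccc2Cl)[O:5]1>>O=[C:9]=[O:5].Clc1ccccc1/[CH:3]=[CH:6]\[CH:1]=[CH2:2]`. They share every changing bond and differ in the geometry of the diene at C6-C3.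

What might one guess from the structures alone? The forecaster pictured the ring folding as it opens. It reasoned that the aryl group on C3 would point outward on the way to the E-alkene and inward on the way to the Z-alkene. The forecaster mistakenly argued that the inward group would run into C1 and its hydrogen at the transition state, though the ring keeps that hydrogen pointing away and an inward group faces C2 instead. It thought that the chlorine would make the aryl group wider and worsen that supposed contact. The outward group should stay in the open and begin to conjugate with the forming diene. The forecaster expected that the E-alkene path would have the lower barrier, and it guessed a size for the gap between the two barriers.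

What follows is electronic energy at ωB97M-V/def2-TZVP on geometries from B3LYP-D3(BJ)/def2-SVP in the gas phase wherever nothing else is named, with each barrier counted from the reactant at its lowest located minimum. The blind forecast that the E-alkene path would have the lower barrier holds: the barrier in electronic energy above the reactant at its lowest located minimum at ωB97M-V/def2-TZVP//B3LYP-D3(BJ)/def2-SVP in the gas phase on the E-alkene path, 39.6 kcal/mol, is lower than that on the Z-alkene path, 48.8 kcal/mol. On the size of the separation, the blind forecast of 4.0 kcal/mol for the gap by which the E-alkene path would lie below the other, both barriers taken in electronic energy above the reactant at its lowest located minimum at ωB97M-V/def2-TZVP//B3LYP-D3(BJ)/def2-SVP in the gas phase, came out 5.2 kcal/mol too small.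

Now the two paths side by side. The E-alkene path is favoured over the Z-alkene path, of the paths computed. Between the two transition states, the barrier in electronic energy above the reactant at its lowest located minimum at ωB97M-V/def2-TZVP//B3LYP-D3(BJ)/def2-SVP in the gas phase of the Z-alkene path lies 9.2 kcal/mol above that of the E-alkene path.

Next, look at the transition states themselves. Bond orders are Wiberg bond orders in the IAO basis and charges are IAO charges, at B3LYP-D3(BJ)/def2-SVP. The transition state is central in both paths.

How do the two breaking bonds stand against each other on each path? C3-O5 is further along than C2-C9 at the E-alkene transition state. Turning to the Z-alkene path, at the Z-alkene transition state, C2-C9 is less advanced than C3-O5.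

And when the two transition states are set side by side, bond by bond and atom by atom? The two paths are about the same in the share of its change in bond order that C2-C9 has made, the share of its change in bond order that C3-O5 has made, the charge on C2, the charge on C3, the charge on O5 and the charge on C9, all at the transition state.

One question remains beyond the barrier: how does each product pair, a diene with carbon dioxide, stand against its reactant? The reaction energy in electronic energy between the separate, relaxed molecules of the two sides at ωB97M-V/def2-TZVP//B3LYP-D3(BJ)/def2-SVP in the gas phase on the Z-alkene path, 1.0 kcal/mol, is higher than that on the E-alkene path, -0.3 kcal/mol.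

Last comes the method behind the geometries, where the barrier in electronic energy above the reactant at its lowest located minimum at B3LYP-D3(BJ)/def2-SVP in the gas phase on the E-alkene path, 32.6 kcal/mol, is lower than that on the Z-alkene path, 41.1 kcal/mol.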